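`C[C:3](=[O:8])/[CH:2]=[C:7](/C1CC1)[CH3:1]`

Notes to self, read the drawing first. C3 carries the carbonyl oxygen O8 and a methyl group. C2 sits between C3 and C7 and holds one hydrogen. C7 carries a cyclopropyl ring and the methyl carbon C1, and C1 holds H1, the hydrogen that moves. The step as drawn: `C[C:3](=[O:8])/[CH:2]=[C:7](/C1CC1)[CH3:1]>>C/[C:3]([OH:8])=[CH:2]/[C:7](C1CC1)=[CH2:1]`

As drawn, from left to right, this step is a [1,5] sigmatropic shift of hydrogen from a methyl group, cis to the carbonyl group, to the oxygen of an enone or enal, giving a dienol.

So H1-O8 forms and H1-C1 breaks. In the drawing, C1-C7 rises to a double bond, C2-C3 rises to a double bond, C7-C2 drops to a single bond and C3-O8 drops to a single bond. The saddle point and the minima on both sides were optimised at B3LYP-D3(BJ)/def2-SVP in the gas phase, and every other level here is a single point on those structures. Open questions: how high is the barrier at that level, what does each other level give on those structures, and how far does each number lie from the first one?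

The setting, unless another is named: electronic energy, B3LYP-D3(BJ)/def2-SVP, the gas phase, with a barrier measured from the reactant at its lowest located minimum.

For the climb to the saddle point, the calculation finds a 27.0 kcal/mol barrier in electronic energy above the reactant at its lowest located minimum at B3LYP-D3(BJ)/def2-SVP in the gas phase. Swapping the basis set gives a 30.6 kcal/mol barrier in electronic energy above the reactant at its lowest located minimum at B3LYP-D3(BJ)/6-31G(d)//B3LYP-D3(BJ)/def2-SVP in the gas phase. A third basis set gives a 28.1 kcal/mol barrier in electronic energy above the reactant at its lowest located minimum at B3LYP-D3(BJ)/def2-TZVP//B3LYP-D3(BJ)/def2-SVP in the gas phase. Moving to another functional and basis set on the same geometries, the calculation has a 29.7 kcal/mol barrier in electronic energy above the reactant at its lowest located minimum at M06-2X/6-311+G(d,p)//B3LYP-D3(BJ)/def2-SVP in the gas phase. The last functional on my list gives a 30.1 kcal/mol barrier in electronic energy above the reactant at its lowest located minimum at ωB97X-D/6-311+G(d,p)//B3LYP-D3(BJ)/def2-SVP in the gas phase.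

Now the product end, the dienol `C=C(/C=C(/C)O)C1CC1`. The geometry's own level has a reaction energy that comes to 11.3 kcal/mol in electronic energy between the reactant and the product, each at its lowest located minimum at B3LYP-D3(BJ)/def2-SVP in the gas phase. Next on the list stands a reaction energy that comes to 15.6 kcal/mol in electronic energy between the reactant and the product, each at its lowest located minimum at B3LYP-D3(BJ)/6-31G(d)//B3LYP-D3(BJ)/def2-SVP in the gas phase. Then comes a reaction energy that comes to 11.0 kcal/mol in electronic energy between the reactant and the product, each at its lowest located minimum at B3LYP-D3(BJ)/def2-TZVP//B3LYP-D3(BJ)/def2-SVP in the gas phase. For the other two functionals I have a reaction energy that comes to 9.9 kcal/mol in electronic energy between the reactant and the product, each at its lowest located minimum at M06-2X/6-311+G(d,p)//B3LYP-D3(BJ)/def2-SVP in the gas phase. The final entry is a reaction energy that comes to 12.0 kcal/mol in electronic energy between the reactant and the product, each at its lowest located minimum at ωB97X-D/6-311+G(d,p)//B3LYP-D3(BJ)/def2-SVP in the gas phase.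

Back to the barrier, this time as shifts against the level of the geometry, in the same order. With the basis set swapped, from B3LYP-D3(BJ)/def2-SVP to B3LYP-D3(BJ)/6-31G(d)//B3LYP-D3(BJ)/def2-SVP the barrier, counted from the reactant at its lowest located minimum, rises by 3.6 kcal/mol; both barriers are in electronic energy in the gas phase. For the third basis set, from B3LYP-D3(BJ)/def2-SVP to B3LYP-D3(BJ)/def2-TZVP//B3LYP-D3(BJ)/def2-SVP the barrier, counted from the reactant at its lowest located minimum, rises by 1.1 kcal/mol; both barriers are in electronic energy in the gas phase. On to the other functionals: from B3LYP-D3(BJ)/def2-SVP to M06-2X/6-311+G(d,p)//B3LYP-D3(BJ)/def2-SVP the barrier, counted from the reactant at its lowest located minimum, rises by 2.7 kcal/mol; both barriers are in electronic energy in the gas phase. And for the final one, from B3LYP-D3(BJ)/def2-SVP to ωB97X-D/6-311+G(d,p)//B3LYP-D3(BJ)/def2-SVP the barrier, counted from the reactant at its lowest located minimum, rises by 3.1 kcal/mol; both barriers are in electronic energy in the gas phase.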